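Start with the groups around the reacting atoms, and read them straight off the drawing: `C[C:7](=O)[C@@H:2](N)[C:9](N)=[O:1]>>C[C:7](=O)[O:1]/[C:9](N)=[CH:2]/N`. The steps classed with this one are steps that start from one molecule, taken from two public data sets and computed anew; they share one pattern of bonds with it: a carbon-oxygen bond forms, a carbon-carbon bond breaks, a carbon-carbon single bond becomes a double bond and a carbon-oxygen double bond becomes a single bond. The sorting looks at the changing bonds and at which of them share an atom, at nothing beyond in the molecule; the members hold up to 10 non-hydrogen atoms. What do you find on C2? It carries a hydrogen, an amino group and two carbonyl carbons, and as drawn it is a stereocentre. Which carbons are these? C7 is a ketone carbon with a methyl group and its own oxygen. C9 is an amide carbon with an amino group and the carbonyl oxygen O1. Trace the chain and you pass the methyl group, C7, C2 and C9 in turn. The reactant is therefore an amide whose alpha carbon carries both an amino group and an acetyl group. Which bonds change? C2-C7 breaks, and C7-O1 forms in the same step. C2-C9 rises to a double bond, and C9-O1 drops to a single bond. What do these four bonds have in common? They connect the same four atoms: at the saddle point, C7, C2, C9 and O1 form a ring of four atoms. What is new in the product? The acetyl group now sits on O1 as an ester, and a carbon-carbon double bond joins C9, which bears O1 and an amino group, to C2, which bears a hydrogen and an amino group. Measured from the minimum at the reactant end of the path, the two barriers share one level, B3LYP-D3(BJ)/def2-SVP, which also gave geometries and harmonic frequencies; the gas counts as ideal, 1 atm, 298.15 K; in this class one molecule passes through the saddle point. The Gibbs free energy of activation is the electronic barrier plus the changes in zero-point energy and thermal enthalpy, plus the entropy term, which is minus the temperature times the change in entropy. This step's barrier is 55.7 kcal/mol in electronic energy and 54.3 kcal/mol in free energy: a correction of -1.4 kcal/mol. 244 steps of the class are counted: their median correction is -1.8 kcal/mol, and four of five run from -3.2 kcal/mol to -0.4 kcal/mol; this step's correction lies inside that range. On a further step of the class take 1.8 kcal/mol off the electronic barrier and keep a margin of 1.4 kcal/mol: that held in at least four of five counted steps. Checked on this step itself: 53.9 kcal/mol from the rule, 54.3 kcal/mol from the calculation, a distance of 0.4 kcal/mol, inside the margin.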